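Student: Which carbon of the three-carbon chain, an end that bears a hydroxyl group or the middle one that bears the methyl group, is most positive at the transition state of the three places?

Tutor: Here is the reaction as drawn: `C[C:1](=O)[C@@H:7](O)/[C:8](C)=[CH:2]/O>>C[C:1](=O)[C@@H:2](O)/[C:8](C)=[CH:7]\O`. The molecule is a methyl ketone joined to a carbinol carbon next to an enol. The acetyl group passes along the chain: C1-C2 forms and C7-C1 breaks.

In e, and in the order reactant end of the path, transition state, product end, the labelled atoms bear these IAO charges, at B3LYP-D3(BJ)/def2-SVP: C1 0.37, 0.32, 0.38; C7 0.06, 0.02, 0.07; C8 -0.08, 0.06, -0.09; C2 0.05, 0.00, 0.05.

C8 is the middle carbon of the chain, the one with the methyl group, and it lies between the carbinol carbon and the enol carbon; C8 is more positive at the transition state than at either end of the path: by 0.14 e than at the reactant end, by 0.15 e than at the product end. Summed without regard to sign, the charge on the labelled atoms is smaller at the transition state than at either end of the path.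

Once more in the order reactant end of the path, transition state, product end, the bonds that change have these Wiberg orders (IAO basis, at B3LYP-D3(BJ)/def2-SVP): C1-C2 0.02, 0.44, 0.94; C7-C1 0.94, 0.45, 0.02; C7-C8 0.97, 1.17, 1.75; C8-C2 1.77, 1.23, 0.96.

Over the bonds that form or break (C1-C2 and C7-C1), and not over those that only change their order, the synchronicity at the transition state comes to 0.92; at 1 all of them would have gone through the same share of their change in bond order. The reacting atoms make a ring of four atoms at the transition state. Two of the changing bonds end at C8, the middle carbon, which has no bond to the acetyl group in either drawing. Reactant end of the path, transition state, product end: in that order, the sum of the Wiberg orders of the changing bonds that end at one atom: C8 (C7-C8 and C8-C2): 2.74, 2.40, 2.71, the transition state's the lowest of the three. Where a labelled carbon or hydrogen atom with two or more changing bonds is more positive at the transition state than at either end of the path, the sum of these bonds' orders is lowest at the transition state, by 0.10 or more against both ends, in 84 of every 100 such atoms in the steps computed for this set as this one was, neither lowest nor highest by that much in 15, and highest in 1; C8 belongs to the 84 with the lowest sum at the transition state.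

For the passage of the acetyl carbon C1 across the chain the calculation gives a barrier of 63.9 kcal/mol in electronic energy above the minimum at the reactant end of the path at ωB97M-V/def2-TZVP//B3LYP-D3(BJ)/def2-SVP in the gas phase.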